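Which way round does `CC#[N+][O-]` add to `C/C=C\OC`, and how high is the barrier each way?

Start with what is drawn. In `C[C:2]#[N+:5][O-:3]` a methyl group sits on C2, and C2 is triple-bonded to N5. N5 carries O3, with a formal plus on the nitrogen and a formal minus on the oxygen. The two ends that can take new bonds are C2 and O3. In `CO/[CH:4]=[CH:6]\C` the double bond joins C4 and C6. C4 carries the methoxy group, C6 carries a methyl group, and the two groups stand cis across the double bond.

Either end of one molecule can meet either end of the other, and that makes a fork with two paths. On the methoxy-bearing carbon at carbon path, C2-C4 and O3-C6 form: `C[C:2]#[N+:5][O-:3].CO/[CH:4]=[CH:6]\C>>CO[C@H:4]1[C:2](C)=[N:5][O:3][C@H:6]1C`. On the methoxy-bearing carbon at oxygen path, C2-C6 and O3-C4 form: `C[C:2]#[N+:5][O-:3].CO/[CH:4]=[CH:6]\C>>CO[C@@H:4]1[O:3][N:5]=[C:2](C)[C@@H:6]1C`. On both paths C4-C6 drops to a single bond. Both products hold a ring of five atoms, with a double bond between C2 and N5.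

What would one expect from the structures alone? The forecaster reasoned that the methoxy oxygen would push electron density through the double bond. It reasoned that C6 would then be the nucleophilic end, and it thought that C4 could accommodate positive character beside that oxygen. The forecaster reasoned that C2 would be the electrophilic end of the other partner, while it expected O3 to be the negatively charged end. The forecaster argued that the best match would put C6 on C2 and O3 on C4. The other pairing would leave positive character on C6 with no heteroatom beside it, and it thought that both mismatches would raise that barrier. The forecaster expected that the methoxy-bearing carbon at oxygen path would have the lower barrier, and it guessed a size for the gap between the two.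

Unless something else is named, an energy here is an electronic energy at ωB97M-V/def2-TZVP on geometries from B3LYP-D3(BJ)/def2-SVP in the gas phase, and a barrier is counted from the separated molecules. As to the two barriers, the blind forecast that the methoxy-bearing carbon at oxygen path would have the lower barrier holds: the barrier in electronic energy above the separated molecules at ωB97M-V/def2-TZVP//B3LYP-D3(BJ)/def2-SVP in the gas phase on the methoxy-bearing carbon at oxygen path, 12.5 kcal/mol, is lower than that on the methoxy-bearing carbon at carbon path, 17.5 kcal/mol. The blind forecast of 3.5 kcal/mol for the gap by which the methoxy-bearing carbon at oxygen path would lie below the other, both barriers taken in electronic energy above the separated molecules at ωB97M-V/def2-TZVP//B3LYP-D3(BJ)/def2-SVP in the gas phase, came out 1.5 kcal/mol too small, which counts as a hit.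

In the calculation, the barrier in electronic energy above the separated molecules at ωB97M-V/def2-TZVP//B3LYP-D3(BJ)/def2-SVP in the gas phase of the methoxy-bearing carbon at carbon path lies 5.0 kcal/mol above that of the methoxy-bearing carbon at oxygen path. The methoxy-bearing carbon at oxygen path is favoured over the methoxy-bearing carbon at carbon path, of the paths computed. The method behind the geometries has its own pair of barriers, and the barrier in electronic energy above the separated molecules at B3LYP-D3(BJ)/def2-SVP in the gas phase on the methoxy-bearing carbon at oxygen path, 7.5 kcal/mol, is lower than that on the methoxy-bearing carbon at carbon path, 13.3 kcal/mol. Beyond the saddle points lie the two ring products, and the reaction energy in electronic energy between the separate, relaxed molecules of the two sides at ωB97M-V/def2-TZVP//B3LYP-D3(BJ)/def2-SVP in the gas phase on the methoxy-bearing carbon at oxygen path, -54.4 kcal/mol, is lower than that on the methoxy-bearing carbon at carbon path, -46.4 kcal/mol.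

Now the transition states themselves. At each one the reacting atoms form a ring of five atoms: C2, N5, O3, C4 and C6. By bond order is meant the Wiberg bond order in the IAO basis, by charge the IAO charge, at B3LYP-D3(BJ)/def2-SVP. The transition state is early in both paths. In addition, the two paths are about the same in the mean share of their change in bond order that the two forming bonds have made and the charge on C2, all at the transition state.

What differs between them? The synchronicity at the transition state of the methoxy-bearing carbon at oxygen path, 0.74, is smaller than that at the transition state of the methoxy-bearing carbon at carbon path, 0.87. Next come the alkene carbons. They carry C4 with a charge of 0.02 e at the transition state of the methoxy-bearing carbon at carbon path and C6 with a charge of -0.11 e. The same two atoms on the other path show C6 with a charge of -0.19 e at the transition state of the methoxy-bearing carbon at oxygen path and C4 with a charge of 0.09 e. At the oxygen of the ring, the charge on O3 at the transition state of the methoxy-bearing carbon at oxygen path, -0.39 e, is more negative than that at the transition state of the methoxy-bearing carbon at carbon path, -0.34 e.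

Does the barrier go along with the charge on O3 at the transition state?

In this pair the lower barrier in electronic energy above the separated molecules at ωB97M-V/def2-TZVP//B3LYP-D3(BJ)/def2-SVP in the gas phase goes with the more negative charge on O3 at the transition state.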